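Start with the groups in the drawing: `C[N+:7](=[CH2:8])[N-:2]C(=O)C(F)(F)F.C/[CH:5]=[CH:4]\OC(F)(F)F>>C[N:7]1[CH2:8][C@@H:5](C)[C@@H:4](OC(F)(F)F)[N:2]1C(=O)C(F)(F)F`. The three-atom chain of the first molecule runs N2, N7, C8. N2 has the formal negative charge and carries a carbonyl group, which in turn bears a trifluoromethyl group. N7, the middle atom, has the formal positive charge and carries a methyl group. C8 is a methylene end with two hydrogens and no other substituent. On the alkene, C5 bears a methyl group and one hydrogen, and C4 bears one hydrogen and the oxygen of a trifluoromethoxy group.

Which bonds change between the two sides? C8-C5 forms and N2-C4 forms. C8-N7 drops to a single bond, and C5-C4 drops to a single bond. The two nitrogens stay joined, and a five-membered ring closes in the product, which carries no formal charge. Its ring carbons C5 and C4 are now stereocentres. The step drawn here, read from left to right, is a 1,3-dipolar cycloaddition of an azomethine imine to an alkene.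

Where do the structures of the calculation come from? The saddle point of this step and the minima on both sides were optimised at B3LYP-D3(BJ)/def2-SVP, and every other level here is a single point on those geometries. Two questions are open. How high is the barrier at each level? And how far does each single point stand from the geometry's own level?

Here the level is B3LYP-D3(BJ)/def2-SVP in the gas phase, energies are told in electronic energy and a barrier is measured from the separated molecules, save where something else is named. The transition state computed for this step is the endo one. The account of the barrier starts with an 8.3 kcal/mol barrier at B3LYP-D3(BJ)/def2-SVP in the gas phase, in electronic energy, above the separated molecules.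

Now the single points on that saddle point, one level at a time. The opening one gives a 10.7 kcal/mol barrier at M06-2X/6-31G(d)//B3LYP-D3(BJ)/def2-SVP in the gas phase, in electronic energy, above the separated molecules. The same method with another basis set comes to a 13.4 kcal/mol barrier at M06-2X/6-311+G(d,p)//B3LYP-D3(BJ)/def2-SVP in the gas phase, in electronic energy, above the separated molecules. The third single point, with another method and another basis set again, arrives at a 15.6 kcal/mol barrier at ωB97M-V/def2-TZVP//B3LYP-D3(BJ)/def2-SVP in the gas phase, in electronic energy, above the separated molecules.

What about the two ends of the step, the separate molecules on the left and the product on the right? The optimised minima have a reaction energy of -46.0 kcal/mol at B3LYP-D3(BJ)/def2-SVP in the gas phase, in electronic energy, between the separate, relaxed molecules of the two sides. The opening single point on them gives a reaction energy of -51.9 kcal/mol at M06-2X/6-31G(d)//B3LYP-D3(BJ)/def2-SVP in the gas phase, in electronic energy, between the separate, relaxed molecules of the two sides. Next in line comes a reaction energy of -46.8 kcal/mol at M06-2X/6-311+G(d,p)//B3LYP-D3(BJ)/def2-SVP in the gas phase, in electronic energy, between the separate, relaxed molecules of the two sides. The third single point closes the series with a reaction energy of -47.0 kcal/mol at ωB97M-V/def2-TZVP//B3LYP-D3(BJ)/def2-SVP in the gas phase, in electronic energy, between the separate, relaxed molecules of the two sides.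

That leaves the second question, how far each barrier stands from the geometry's own level, taken in the same order. Set against B3LYP-D3(BJ)/def2-SVP, M06-2X/6-31G(d)//B3LYP-D3(BJ)/def2-SVP raises the barrier, counted from the separated molecules, by 2.4 kcal/mol; both barriers are in electronic energy in the gas phase. Next, set against B3LYP-D3(BJ)/def2-SVP, M06-2X/6-311+G(d,p)//B3LYP-D3(BJ)/def2-SVP raises the barrier, counted from the separated molecules, by 5.1 kcal/mol; both barriers are in electronic energy in the gas phase. Finally, set against B3LYP-D3(BJ)/def2-SVP, ωB97M-V/def2-TZVP//B3LYP-D3(BJ)/def2-SVP raises the barrier, counted from the separated molecules, by 7.3 kcal/mol; both barriers are in electronic energy in the gas phase.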